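The bonds to make in `CC(=O)[C:9]#[N+:1][N-:8]C.Fc1ccc([C:7]#[CH:2])cc1>>CC(=O)[c:9]1[n:1][n:8](C)[c:7](-c2ccc(F)cc2)[cH:2]1` are C9-C2 and N8-C7. No bond is drawn as cut outright: C9-N1 and C2-C7 are triple bonds on the left and ring bonds on the right. As drawn, from left to right, this step is a 1,3-dipolar cycloaddition of a nitrile imine to an alkyne.

Reading the left-hand side, C9 carries the acetyl group, N1 has the formal plus charge and stands between C9 and N8, and N8 has the formal minus charge and carries the methyl group. In the alkyne, C7 carries the fluorophenyl group and C2 carries the terminal hydrogen. The ends pair up as the labels say: C9 with C2, and N8 with C7. In the product, C9, N1, N8, C7 and C2 make a ring of five atoms, with the acetyl group still on C9 and the methyl group still on N8.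

At the saddle point the reacting atoms form a ring of five atoms. That saddle point and the minima on both sides were optimised at B3LYP-D3(BJ)/def2-SVP, and every other level here is a single point on those structures. A double slash in a level's name marks this: the energy comes from the level in front of it, the structure from the level behind it. How high is the saddle point at the level that found it? What do the other levels give for the same structures? And what part does the dispersion term play?

The level is B3LYP-D3(BJ)/def2-SVP in the gas phase, the energies are given in electronic energy and a barrier is counted from the separated molecules, unless something else is named. For this step the calculation finds a 0.0 kcal/mol barrier at B3LYP-D3(BJ)/def2-SVP in the gas phase, in electronic energy, above the separated molecules. The two molecules also have a complex as a minimum on the way in, and that gives a second place to count from. From there the path has an 8.2 kcal/mol barrier at B3LYP-D3(BJ)/def2-SVP in the gas phase, in electronic energy, above the complex of the two partners. Counted from the complex of the two partners the barrier in electronic energy at B3LYP-D3(BJ)/def2-SVP in the gas phase is 8.2 kcal/mol higher than counted from the separated molecules. One caution: in a basis of this size each partner borrows the other's basis functions once the two are close, which lowers the complex and the transition state by a few kcal/mol against the separated molecules (basis-set superposition).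

The next level leaves out the dispersion term and keeps the basis set. Here the saddle point comes with a 6.0 kcal/mol barrier at B3LYP/def2-SVP//B3LYP-D3(BJ)/def2-SVP in the gas phase, in electronic energy, above the separated molecules. The third level changes both the functional and the basis set. That one yields a 2.7 kcal/mol barrier at PBE0-D3(BJ)/def2-TZVP//B3LYP-D3(BJ)/def2-SVP in the gas phase, in electronic energy, above the separated molecules.

Now the other end of the path: how much energy separates the product from the two starting molecules? The calculation has a -112.7 kcal/mol reaction energy at B3LYP-D3(BJ)/def2-SVP in the gas phase, in electronic energy, between the separate, relaxed molecules of the two sides. Next in the same order comes a -104.5 kcal/mol reaction energy at B3LYP/def2-SVP//B3LYP-D3(BJ)/def2-SVP in the gas phase, in electronic energy, between the separate, relaxed molecules of the two sides. The third level brings a -115.9 kcal/mol reaction energy at PBE0-D3(BJ)/def2-TZVP//B3LYP-D3(BJ)/def2-SVP in the gas phase, in electronic energy, between the separate, relaxed molecules of the two sides.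

Back to the saddle point, and to the differences against the level that found the structures. What does the dispersion term do to the barrier? At B3LYP-D3(BJ)/def2-SVP, in electronic energy, the D3(BJ) dispersion term lowers the barrier, counted from the separated molecules, by 6.0 kcal/mol. And what does the change of both functional and basis set do? In electronic energy in the gas phase, the change from B3LYP-D3(BJ)/def2-SVP to PBE0-D3(BJ)/def2-TZVP//B3LYP-D3(BJ)/def2-SVP raises the barrier, counted from the separated molecules, by 2.7 kcal/mol.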